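The question: how does the rearrangement `C[C:7](=O)[CH:9]1C[C:1]12C[C:2]2(C)C>>C[C:7](=O)[C:2](C)(C)C[C:1]1=[CH:9]C1` run along its path, from the reactant end to the product end?

The answer starts from the ring of four atoms in which the bonds change: C1, C2, C7 and C9. In the reactant these atoms form an open chain, with C7 bonded to C9, C9 to C1 and C1 to C2. The new bond C2-C7 closes that chain into the ring.

The structures show what each atom carries. In the reactant `C[C:7](=O)[CH:9]1C[C:1]12C[C:2]2(C)C`, C7 is the carbonyl carbon of the acetyl group and is bonded to C9. C9 belongs to a three-membered ring with a methylene carbon and C1. C1 is shared with a second three-membered ring, which holds another methylene carbon and C2, and C2 bears two methyl groups. In the product `C[C:7](=O)[C:2](C)(C)C[C:1]1=[CH:9]C1`, C7 is bonded to C2, which keeps its two methyl groups. C2 is linked through a methylene carbon to C1, and C1 and C9 share the double bond of a three-membered ring.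

One bond forms, C2-C7. Two bonds break, C1-C2 and C9-C7. C1-C9 rises to a double bond. The acetyl group thus passes from C9 to C2, and the carbonyl group itself stays as drawn on both sides.

That leaves three questions open. How high does the energy stand along the way? Where on the path does the transition state lie? And do the bonds change together or one after the other?

Two conventions are needed to follow the path. Unless something else is named, an energy here is an electronic energy at B3LYP-D3(BJ)/def2-SVP in the gas phase, and a barrier is counted from the minimum at the reactant end of the path. Further, bond orders are Wiberg bond orders in the IAO basis and charges are IAO charges.

What there is to look at in the molecule is the gap between C2 and C7, which has to close, and the two bonds that have to go, C1-C2 and C9-C7. At 24% of the stretch of the path in which the bonds change the electronic energy at B3LYP-D3(BJ)/def2-SVP in the gas phase is 50.2 kcal/mol above the minimum at the reactant end of the path, with C2-C7 at 2.52 Å (bond order 0.08), C1-C2 at 1.91 Å (0.69), C9-C7 at 1.51 Å (0.94).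

The eye now goes to the top of the climb. The transition state lies at 62% of the stretch of the path in which the bonds change, and judged by how far the bond changes have come, the transition state is central. The climb to this saddle point comes out, in the calculation, as a barrier in electronic energy above the minimum at the reactant end of the path at B3LYP-D3(BJ)/def2-SVP in the gas phase that comes to 81.2 kcal/mol. Right beside it stands a barrier in electronic energy above the minimum at the reactant end of the path at ωB97M-V/def2-TZVP//B3LYP-D3(BJ)/def2-SVP in the gas phase that comes to 84.3 kcal/mol.

Which bonds have come further at that saddle point? At the transition state, C2-C7 is further along than C9-C7. For the two bonds that break, at the transition state, C9-C7 is less advanced than C1-C2.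

Now the sequence, with the two breaking bonds as the pair to compare. C1-C2 is half changed at 47% of the stretch of the path in which the bonds change, and C9-C7 is half changed at 71% of that stretch. As for their order, along the path C1-C2 changes before C9-C7. For the profile as a whole, the path runs in one stage.

The remaining place to look at is where the stretch closes, with the same three bonds in view. At 100% of the stretch of the path in which the bonds change the electronic energy at B3LYP-D3(BJ)/def2-SVP in the gas phase is 43.6 kcal/mol above the minimum at the reactant end of the path, with C2-C7 at 1.62 Å (bond order 0.88), C1-C2 at 2.29 Å (0.02), C9-C7 at 2.29 Å (0.09). The point at 100% of that stretch is not the path's end: its energy stands 25.3 kcal/mol above the minimum at the product end of the path. The calculation gives a reaction energy in electronic energy between the minima at the two ends of the path at B3LYP-D3(BJ)/def2-SVP in the gas phase that comes to 18.3 kcal/mol.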